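`CC(=O)[C:2]#[N+:9][O-:5].c1cncc([CH:3]=[CH2:4])c1`

An acetyl group sits on C2 and a pyridine ring sits on C3 in the reaction as drawn, `CC(=O)[C:2]#[N+:9][O-:5].c1cncc([CH:3]=[CH2:4])c1>>CC(=O)[C:2]1=[N:9][O:5][C@H:3](c2cccnc2)[CH2:4]1`.

The step drawn here, read from left to right, is a 1,3-dipolar cycloaddition of a nitrile oxide to an alkene.

What is each molecule? The nitrile oxide `CC(=O)[C:2]#[N+:9][O-:5]` has C2 triple-bonded to N9, and N9, with a formal positive charge, is bonded to O5, with a formal negative charge. The alkene `[CH2:4]=[CH:3]c1cccnc1` is a vinylpyridine: C3 is the vinyl carbon that bears one hydrogen and the ring, and C4 is the methylene end. The ring carbon that carries C3 stands meta to the ring nitrogen.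

Which bonds change? C2-C4 forms, and O5-C3 forms. C2-N9 drops to a double bond, and C4-C3 drops to a single bond. N9 and O5 carry no formal charge in the product.

What does the product look like? The structure `CC(=O)[C:2]1=[N:9][O:5][C@H:3](c2cccnc2)[CH2:4]1` holds a five-membered ring of C2, N9, O5, C3 and C4. C3 is drawn as a stereocentre of one configuration.

As its zero a barrier has the separated molecules; every barrier here is an electronic energy at B3LYP-D3(BJ)/def2-SVP; the geometries are those optimised in the gas phase, and a solvent model enters by single-point energies on them.

From the gas phase to a conductor-like polarizable continuum model of toluene this step's barrier goes from 3.1 kcal/mol to 3.6 kcal/mol; that makes a shift of +0.5 kcal/mol.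

In the class as counted, 1,540 steps, the median shift of the barrier is +0.9 kcal/mol; eight of ten lie between +0.5 kcal/mol and +1.5 kcal/mol; this step, itself counted, lies at the lower edge of that span.

For a further step that belongs to this class, the class's rule gives that step's barrier in the conductor-like model of toluene as the one in the gas phase plus 0.9 kcal/mol; the margin that goes with the estimate is 0.6 kcal/mol, the span's greatest distance from the median; no error of a continuum model is in that margin, only the spread of the shift; with 0.6 kcal/mol of margin on 0.9 kcal/mol, eight cases of ten share the sign of the shift, while its size runs from +0.5 kcal/mol to +1.5 kcal/mol.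

Carried out on this step, the rule gives 3.1 kcal/mol plus 0.9 kcal/mol, that is 4.0 kcal/mol, beside 3.6 kcal/mol computed in the conductor-like model of toluene; the gap, 0.4 kcal/mol, lies inside the margin; with nothing added the gap would be 0.5 kcal/mol.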